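We start from the reactant side, `NC(O)[CH2:9][O:8][C-:3]=[NH2+:2]`: a carbon that bears an amino and a hydroxyl group, then a methylene, then an ether oxygen, then a carbon drawn with a negative charge and a double bond to a positively charged amino nitrogen. The product side is `NC(O)[CH:9]1[CH:3]([NH2:2])[O:8]1`, a three-membered ring of two carbons and one oxygen. C9-H9 breaks, C3-H9 forms, C9-C3 forms.

In the order reactant end of the path, transition state, product end, the bonds that change have these Wiberg orders (IAO basis, at B3LYP-D3(BJ)/def2-SVP): C3-H9 0.01, 0.58, 0.93; C9-C3 0.01, 0.46, 0.95; C9-H9 0.94, 0.32, 0.00; C3-N2 1.51, 1.37, 1.10; C3-O8 1.21, 0.98, 0.88.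

C9 is the methylene carbon next to the ether oxygen, H9 is one of its hydrogens, and for the three bonds around them the calculation finds that of the bonds that form or break, C9-H9, which breaks, has come furthest at the transition state, 66% of its change in bond order, and C9-C3, which forms, least, 48%. A synchronicity of 1 would mean that the bonds that form or break (C3-H9, C9-C3 and C9-H9) have all gone through the same share of their change in bond order at the transition state; it is 0.91, and the bonds that only change their order are not counted in it. C9-H9 makes up 67% of the stretching of the three forming and breaking bonds in the transition state's imaginary mode (1310i cm-1): the largest share.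

Atom by atom, the IAO charge, at B3LYP-D3(BJ)/def2-SVP, in e at the reactant end of the path, the transition state, the product end: N2 -0.39, -0.44, -0.54; C3 -0.05, 0.06, 0.18; H9 0.14, 0.14, 0.13; C9 -0.04, -0.07, 0.01; O8 -0.31, -0.37, -0.44.

C3 is the carbon drawn with the negative charge, held between the ether oxygen O8 and the nitrogen N2, and on the way to the transition state C3 has become more positive by 0.11 e: the largest such shift among the named atoms. Reactant end of the path, transition state, product end: in that order, the sum of the Wiberg orders of the changing bonds that end at one atom: C3 (C3-H9, C9-C3, C3-N2 and C3-O8): 2.74, 3.39, 3.86, the transition state's neither the lowest nor the highest of the three by as much as 0.10.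

For the passage of H9 onto C3 and the closure of the ring through C9-C3, we write on the board what the computed path has, namely a 52.3 kcal/mol barrier in electronic energy above the minimum at the reactant end of the path at ωB97M-V/def2-TZVP//B3LYP-D3(BJ)/def2-SVP in the gas phase.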